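In `O=C1CC[N+:8](=[CH2:2])[N-:1]1`, N1 carries the formal negative charge and is bonded to the carbonyl carbon of the five-membered ring, while its neighbour N8 carries the formal positive charge, a ring methylene group and the exocyclic methylene end C2. In the alkene `[CH2:7]=[CH2:9]`, C7 and C9 bear hydrogen atoms and no other group. The step as drawn is `O=C1CC[N+:8](=[CH2:2])[N-:1]1.[CH2:7]=[CH2:9]>>O=C1CC[N:8]2[CH2:2][CH2:7][CH2:9][N:1]12`. As drawn, from left to right, this step is a 1,3-dipolar cycloaddition of an azomethine imine to an alkene. Two bonds form, C2-C7 and N1-C9. C2-N8 drops to a single bond, and C7-C9 drops to a single bond. In the product `O=C1CCN2CCCN12`, a new five-membered ring shares both nitrogen atoms with the original ring, and the carbonyl group and the two ring methylene groups stay as drawn.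

The saddle point and the minima on both sides were optimised at B3LYP-D3(BJ)/def2-SVP, and each further level here is a single point on those structures. How high is the barrier to this step, what is the reaction energy, and what does each further level give for these two quantities? Unless the sentence names something else, read every energy as electronic energy at B3LYP-D3(BJ)/def2-SVP in the gas phase and every barrier as measured from the separated molecules. The geometry's own level gives a 5.0 kcal/mol barrier at B3LYP-D3(BJ)/def2-SVP in the gas phase, in electronic energy, above the separated molecules. For the whole step, the calculation arrives at a -43.5 kcal/mol reaction energy at B3LYP-D3(BJ)/def2-SVP in the gas phase, in electronic energy, between the separate, relaxed molecules of the two sides.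

The first single point yields a 9.7 kcal/mol barrier at M06-2X/def2-TZVP//B3LYP-D3(BJ)/def2-SVP in the gas phase, in electronic energy, above the separated molecules. For the whole step, the same single point yields a -43.1 kcal/mol reaction energy at M06-2X/def2-TZVP//B3LYP-D3(BJ)/def2-SVP in the gas phase, in electronic energy, between the separate, relaxed molecules of the two sides. Going from B3LYP-D3(BJ)/def2-SVP to M06-2X/def2-TZVP//B3LYP-D3(BJ)/def2-SVP, in electronic energy in the gas phase, raises the barrier, counted from the separated molecules, by 4.7 kcal/mol. The second single point yields an 8.7 kcal/mol barrier at ωB97X-D/6-311+G(d,p)//B3LYP-D3(BJ)/def2-SVP in the gas phase, in electronic energy, above the separated molecules. Its value for the whole step is a -46.2 kcal/mol reaction energy at ωB97X-D/6-311+G(d,p)//B3LYP-D3(BJ)/def2-SVP in the gas phase, in electronic energy, between the separate, relaxed molecules of the two sides. Going from B3LYP-D3(BJ)/def2-SVP to ωB97X-D/6-311+G(d,p)//B3LYP-D3(BJ)/def2-SVP, in electronic energy in the gas phase, raises the barrier, counted from the separated molecules, by 3.7 kcal/mol.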